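Which groups sit on or next to the reacting atoms of `CN1[CH2:3][C:7](c2ccccc2F)=[C:4](C)[CH2:5]1>>Cn1[cH:3][c:7](-c2ccccc2F)[c:4](C)[cH:5]1.[H][H]`? The ring nitrogen carries a methyl group and is bonded to both C3 and C5. C3 is a methylene carbon holding H3 and a second hydrogen, and its neighbour C7 bears an ortho-fluorophenyl group. C5 is a methylene carbon holding H5 and a second hydrogen, and its neighbour C4 bears a methyl group. As drawn, from left to right, this step is a loss of dihydrogen from a five-membered ring (a 1,4-elimination across the ring).

How is the reactant built? It is a dihydropyrrole: the nitrogen, C3, C7, C4 and C5 close a five-membered ring. Its one double bond, C7-C4, joins the two carbons that bear the ring's carbon substituents. C3 and C5 are saturated, and each stands between the nitrogen and one end of that double bond. The fluorine stands on the phenyl ring, on the carbon next to the one joined to C7.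

Which bonds to hydrogen change? The H3-C3 bond breaks and the C5-H5 bond breaks, one at each of the two carbons joined to the nitrogen. H3-H5 forms, and this new bond makes up dihydrogen, the second product.

What becomes of the bonds in the ring? C3-C7 rises to a double bond. C4-C5 rises to a double bond. C7-C4 drops to a single bond. The other product is a pyrrole with this new pair of double bonds, and C3 and C5 each bear one hydrogen.

Geometries from B3LYP-D3(BJ)/def2-SVP; on them electronic energies in the gas phase, barriers from the reactant at its lowest located minimum. At B3LYP/def2-SVP this step's barrier is 47.2 kcal/mol, at B3LYP-D3(BJ)/def2-SVP 45.6 kcal/mol: a move by -1.6 kcal/mol. Over 149 steps of the class, computed alike, that change has a median of -1.5 kcal/mol; its middle eight tenths run from -2.1 kcal/mol to -0.9 kcal/mol: this step lies inside that span. The barrier at B3LYP/def2-SVP with the class's median added came within 0.6 kcal/mol of the barrier at B3LYP-D3(BJ)/def2-SVP in eight of ten or more of these steps: allow for as much on a next step of the class. Tried on this step: 45.7 kcal/mol expected, 45.6 kcal/mol found at B3LYP-D3(BJ)/def2-SVP: off by 0.1 kcal/mol, inside the allowance.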